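`C1CCC(N2[CH2:3][CH:4]=[CH:9][CH2:6]2)C1`

A: The ring nitrogen carries a cyclopentyl group, and C3 and C6 flank it. The reacting hydrogens are H3 on C3 and H6 on C6. C3 is bonded to C4, C6 is bonded to C9, and C4 and C9 share the ring's double bond.

B: So a ring of five atoms with one substituent on the nitrogen. Draw the step for me.

A: Drawn whole, it runs `C1CCC(N2[CH2:3][CH:4]=[CH:9][CH2:6]2)C1>>C1CCC(n2[cH:3][cH:4][cH:9][cH:6]2)C1.[H][H]`. The step drawn here, read from left to right, is a loss of dihydrogen from a five-membered ring (a 1,4-elimination across the ring).

B: Which bonds have to change?

A: H3-H6 forms, and H3-C3 and C6-H6 break. In the drawing C4-C9 drops to a single bond, and C3-C4 and C9-C6 each rise to a double bond.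

B: What would one expect from these structures alone?

A: The forecaster reasoned that a mirror related C3 to C6, so the two carbon-hydrogen bonds should break in step. The forecaster argued that the cyclopentyl group would leave the two carbons alike. It reasoned that H3-H6 should grow along with them.

B: And the height of the climb, the position of the transition state and the shape of the path?

A: The forecaster reasoned that two strong carbon-hydrogen bonds would have to stretch before H3-H6 paid back the cost. It expected a central transition state and a single smooth stage with no intermediate.

B: Now the calculation. On what footing do its energies and bond orders stand?

A: The level is B3LYP-D3(BJ)/def2-SVP in the gas phase, the energies are given in electronic energy and a barrier is counted from the minimum at the reactant end of the path, unless something else is named. The bond orders are of Wiberg's kind, in the IAO basis.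

B: How high is the barrier?

A: The climb comes out as a barrier that comes to 48.1 kcal/mol above the minimum at the reactant end of the path, in electronic energy at ωB97M-V/def2-TZVP//B3LYP-D3(BJ)/def2-SVP in the gas phase. Beside it stands a barrier that comes to 45.7 kcal/mol above the minimum at the reactant end of the path, in electronic energy at B3LYP-D3(BJ)/def2-SVP in the gas phase. The blind forecast of 42.0 kcal/mol for the barrier in electronic energy above the minimum at the reactant end of the path at B3LYP-D3(BJ)/def2-SVP in the gas phase came out 3.7 kcal/mol too low.

B: Where does the transition state lie?

A: 35% of the stretch of the path in which the bonds change lies before the transition state. For its position, the blind forecast that the transition state would be central holds: early or late is judged here by the bond orders: on average the three forming and breaking bonds have come 45% of their way at the transition state (early under 40%, late over 60%), which makes it central; the place on the way, in per cent of the stretch, is a second measure.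

B: Do the bonds change together or one after the other?

A: Along the path C6-H6 and H3-C3 change together. On the sequence of the bonds, the blind forecast that the two bonds would change together along the path is left without a verdict here. The forecast that the path would run in one stage holds: along the path the bonds change in one stage.

B: How does H3-H6 stand beyond the transition state?

A: 51% into the stretch of the path in which the bonds change, the electronic energy at B3LYP-D3(BJ)/def2-SVP in the gas phase stands at 39.3 kcal/mol above the minimum at the reactant end of the path; H3-H6 is 0.89 Å long (bond order 0.67), H3-C3 is 1.68 Å long (0.24), C6-H6 is 1.68 Å long (0.24).

B: And H3-C3 and C6-H6 further along the path?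

A: 97% into that stretch the energy stands at 14.4 kcal/mol; H3-H6 is 0.77 Å long (bond order 0.93), H3-C3 is 2.14 Å long (0.05), C6-H6 is 2.14 Å long (0.05). At 97% of that stretch the path is not yet at its end: the energy there lies 12.2 kcal/mol above the minimum at the product end of the path. The step has a 2.2 kcal/mol reaction energy between the minima at the two ends of the path, in electronic energy at B3LYP-D3(BJ)/def2-SVP in the gas phase.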